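`O=[C:1]1[CH2:2][C@@:7](c2ccccc2)(c2ccoc2)[O:9]1`

The bonds at stake are C2-C7, O9-C1, C2-C1 and C7-O9: which of them have to be broken, and which made, in `O=[C:1]1[CH2:2][C@@:7](c2ccccc2)(c2ccoc2)[O:9]1>>O=[C:1]=[CH2:2].c1ccc([C:7](c2ccoc2)=[O:9])cc1`?

The step drawn here, read from left to right, is a [2+2] cycloreversion of a beta-lactone to a ketene and a carbonyl compound.

What does the reactant hold? In `O=[C:1]1[CH2:2][C@@:7](c2ccccc2)(c2ccoc2)[O:9]1` a four-membered ring runs from C1 through C2, C7 and O9 back to C1. C1 is the lactone's carbonyl carbon: it carries a doubly bonded oxygen outside the ring and has single bonds to C2 and to the ring oxygen O9. C2 is a methylene carbon with two hydrogens.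

What sits at the far side of the ring? C7 has four different neighbours: C2, O9, a phenyl ring and a furan ring attached through its beta carbon. It is the one stereocentre of the molecule, drawn with a defined configuration.

Which bonds are lost? Two ring bonds break, C2-C7 and O9-C1, and these two lie opposite each other in the ring. The remaining two ring bonds stay in place: C2-C1 rises to a double bond, and C7-O9 rises to a double bond. No bond forms between atoms that were apart in the reactant.

What is new in the products? The ketene `[CH2:2]=[C:1]=O` has the new double bond between C2 and C1, and its C1 now bears two double bonds, one to each neighbour. The ketone `[O:9]=[C:7](c1ccccc1)c1ccoc1` has the new carbonyl group C7-O9, whose C7 now bears three groups, the phenyl ring, the furan ring and O9, and is a stereocentre no longer.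

The geometries come from B3LYP-D3(BJ)/def2-SVP; the barriers, electronic energies in the gas phase, count from the reactant at its lowest located minimum.

At M06-2X/def2-TZVP this step's barrier is 48.4 kcal/mol, at ωB97M-V/def2-TZVP 50.8 kcal/mol: a move by +2.4 kcal/mol.

The 161 steps of its class computed alike show +0.7 kcal/mol in the median for that change, eight of ten between +0.1 kcal/mol and +1.6 kcal/mol: this step lies over the upper end of that span.

A next step of this class computed alike: its barrier at M06-2X/def2-TZVP plus the class's median, give or take 0.9 kcal/mol, is what to expect at ωB97M-V/def2-TZVP: it held in eight of ten or more of these steps.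

On this step itself 48.4 kcal/mol with the median added gives 49.1 kcal/mol, 1.7 kcal/mol from the 50.8 kcal/mol at ωB97M-V/def2-TZVP: outside that allowance.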